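The 3-pyridyl member: `F[Si:5](F)(F)[CH2:7]/[CH:2]=[CH:9]/c1cccnc1>>F[Si:5](F)(F)[C@@H:9](c1cccnc1)[CH:2]=[CH2:7]`. The cyclobutyl member: `F[Si:5](F)(F)[CH2:7]/[CH:2]=[CH:9]/C1CCC1>>F[Si:5](F)(F)[C@H:9](C1CCC1)[CH:2]=[CH2:7]`. Each of the two reactions drawn here, read from left to right, is a 1,3-silyl shift of an allylsilane.

The single change between the two structures is the group on C9. The 3-pyridyl member carries there a ring of six atoms, one of them nitrogen, and the cyclobutyl member a ring of four carbon atoms. Each ring is attached directly through one of its carbon atoms. The rest of the two reactants is identical: silicon atom Si5 bears three fluorine atoms and is bonded to the methylene carbon C7, C7 is joined to C2, and C2 is double-bonded to C9, with the silylmethyl group and the ring drawn trans across that double bond. In both reactions the bond Si5-C9 forms and the bond Si5-C7 breaks. C2-C9 drops to a single bond, and C7-C2 rises to a double bond. The changed group thus sits directly on the atom that gains the bond to silicon, while C7, the atom that loses its bond to silicon, lies two bonds away from C9. Each product has C9 bonded to silicon, one hydrogen atom, the ring and a vinyl group made up of C2 and the terminal carbon C7, and each is drawn with one configuration at C9.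

The barriers are given in electronic energy, in the gas phase; two barriers that lie 1.0 kcal/mol or less apart count as too close to call; the two barriers have the same kind of zero: the reactant at its lowest located minimum; the geometries come from B3LYP-D3(BJ)/def2-SVP for both levels. At B3LYP-D3(BJ)/def2-SVP, the 3-pyridyl member has a barrier of 47.6 kcal/mol and the cyclobutyl member one of 45.9 kcal/mol: the two lie 1.7 kcal/mol apart, and the cyclobutyl member has the lower barrier. The barriers at ωB97M-V/def2-TZVP are 48.0 kcal/mol for the 3-pyridyl member and 46.6 kcal/mol for the cyclobutyl member: the cyclobutyl member has the lower barrier, by 1.4 kcal/mol. From B3LYP-D3(BJ)/def2-SVP to ωB97M-V/def2-TZVP the 3-pyridyl member's barrier moves by +0.4 kcal/mol and the cyclobutyl member's by +0.7 kcal/mol; taken as the cyclobutyl member's barrier less the 3-pyridyl member's, the gap is -1.7 kcal/mol at B3LYP-D3(BJ)/def2-SVP and -1.4 kcal/mol at ωB97M-V/def2-TZVP, a move of 0.3 kcal/mol. Across 245 counted pairs of 186 reactions in this class, the sizes of the moves have these medians: 0.8 kcal/mol for a barrier, 0.5 kcal/mol for a gap; for eight of ten gaps the move is 1.5 kcal/mol or less; of the 158 pairs whose gap is called at B3LYP-D3(BJ)/def2-SVP, the order at ωB97M-V/def2-TZVP is the same in 135, the reverse in none and too close to call in 23; this pair is one of those counted. As for a further pair of this class, the estimate of the gap at ωB97M-V/def2-TZVP is the gap at B3LYP-D3(BJ)/def2-SVP, to within 1.5 kcal/mol in eight cases of ten; a barrier by itself moves by 0.8 kcal/mol in the median, more than a gap (0.5 kcal/mol) but less than twice as far; the 1.5 kcal/mol comes from the spread of the gaps' moves and says nothing of the error of either level. Here the gap moves by 0.3 kcal/mol, which is within the allowance of 1.5 kcal/mol; the pair's order holds: the cyclobutyl member has the lower barrier at B3LYP-D3(BJ)/def2-SVP and at ωB97M-V/def2-TZVP.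

How often such an estimate holds was counted on some computed cases of the class; for further cases it may hold less often.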